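Here is the step on our board. `[Pd:6](<-[C:2]1N(C=CN1c1c(cccc1C)C)c1c(cccc1C)C)([C@@H:4]([CH2:5]c1c(cc(C2=N[C@H](C(=O)OCc3ccccc3)CO2)cc1)F)C(=O)OC)[Br:1]>>[PdH:6]<-1(<-[CH:5](=[CH:4]1C(OC)=O)c1c(F)cc(C2=N[C@H](C(=O)OCc3ccccc3)CO2)cc1)(<-[C:2]1N(c2c(cccc2C)C)C=CN1c1c(cccc1C)C)[Br:1]` We start at the benzyl ester on the far end of the oxazoline ring, step across to the benzene ring, whose fluorine sits beside the carbon joined to C5, and pass through C5 and then C4, with its methyl ester, to reach Pd6. The ligands on Pd6 at the start include a dixylyl imidazolylidene carbene and bromide. What happens here is the loss of a beta hydrogen from a palladium alkyl to the metal. In the drawing Pd6-H5 forms while C5-H5 breaks; C5 joins Pd6 as part of the bound alkene. The drawing leaves it out, but at the start H5 and C5 are already held by Pd6, an agostic contact. A neural network potential named OrbMol v2 supplied energies and coordinates.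

The forecaster, who saw the drawing, the kind of step and a note on the starting form and was given no number, judged the start to be well along the path, with H5 leaning on Pd6 and C5-H5 already stretched, and so looked for a short slide of H5 over a small barrier, with no rotation or ligand loss. It reasoned that the strongly donating carbene opposite C4 weakened Pd6-C4 and helped that carbon become an alkene end, while bromide, a weak opposing ligand, made a comfortable partner across from the incoming hydride. It took C5 as benzylic and the fluorinated ring with its oxazoline as electron-withdrawing, which made C5-H5 somewhat acidic and the forming alkene conjugated, and it saw the ester on C4 turning that alkene into a good acceptor for back-donation from an electron-rich hydrido metal. Against this it weighed the strong bond from the ester-bearing alkyl carbon to Pd6 and the good stabilisation of the agostic form in a neutral complex, and it gave the xylyl groups little role in either direction. It settled on a small barrier and an end minimum slightly uphill of the start, the gain in conjugation falling a little short of paying for the lost metal-carbon bond. It pictured a late saddle point, with Pd6-H5 already near a full hydride length, slightly longer than at the end, and with C5-H5 largely broken.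

We turn now to the calculated path and take the atoms around H5 first. C5-H5 is 1.23 Å at the start and 1.66 Å at the saddle, and for C5-H5 in the transition state the forecast came to 1.50 Å, 0.16 Å too short. At the transition state Pd6-H5 is 1.55 Å, at the end 1.53 Å, and the forecast of 1.60 Å for Pd6-H5 in the transition structure ended up 0.05 Å too long. We follow the rest of the framework next. Pd6-C5 is 2.27 Å at the start and 2.22 Å at the transition state. Pd6-C4 runs from 2.05 Å at the start to 2.13 Å in the transition structure and to 2.23 Å at the end. At the saddle point C4-C5 reads 1.41 Å; it is 1.48 Å at the start and 1.37 Å at the end. Pd6-C2 reads 2.02 Å at the saddle, against 2.05 Å at the start and 1.99 Å at the end. Pd6-Br1 passes from 2.44 Å at the start to 2.49 Å at the saddle and to 2.54 Å at the end. The angle C4-Pd6-Br1 moves from 98° at the start to 95° at the transition state and to 86° at the end. At the start C4 stands across Pd6 from C2, at the end the former H5 from Br1, and no rearranged form was computed. The bound alkene ends with its two groups on opposite sides of the double bond.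

OrbMol v2 aims to copy ωB97M-V/def2-TZVPD; a small network taught at this level on similar steps corrected its electronic energies. We move over to the energies on our board. The measure is gas-phase electronic energy, from the starting minimum. We read off a climb of 1.6 kcal/mol to the saddle point. The path was followed from one starting conformer. The guess for the barrier, 5.0 kcal/mol, was 3.4 kcal/mol too high. The second minimum sits 1.6 kcal/mol below the first, and the forecast of 1.5 kcal/mol for the end minus the start lay 3.1 kcal/mol too high. One barrier of the step, forward or back, is near the error of the method. Electronic energies hold no zero-point energy, while a hydrogen moves in this step.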